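Look at the reactant, `[H]/N=[C:7]1\[CH2:9][CH2:8][O:3]1`, and read off what sits where. You have a ring of four atoms: the oxygen O3, the two methylene carbons C8 and C9, and the carbon C7. C7 carries an exocyclic double bond to a nitrogen that bears one hydrogen. O3 is bonded to C7 on one side and to C8 on the other, and C9 closes the ring between C8 and C7. With labels the whole step is `[H]/N=[C:7]1/[O:3][CH2:8][CH2:9]1>>[CH2:8]=[CH2:9].N=[C:7]=[O:3]`.

Which bonds have to go? C9-C7 breaks and C8-O3 breaks. What is left are two fragments of the old ring, `[CH2:8]=[CH2:9]` from the methylene carbons and `N=[C:7]=[O:3]` from the carbon, its oxygen and its nitrogen. In the drawing, C8-C9 rises to a double bond, and C7-O3 rises to a double bond as well.

What would you say with the structures alone in front of you? A forecaster tried just that. The forecaster reasoned that no atoms become bonded that were not already bonded, so the path should run through a single transition state with no intermediate to pause at. The forecaster argued that the two breaking bonds are of different kinds, so they should not stretch evenly. The forecaster judged the carbon-oxygen bond to be the weaker and more polarizable one. It reasoned that the imine could take up electron density arriving on oxygen while C8 would take on cationic character. It therefore expected the carbon-oxygen bond to lengthen ahead of the carbon-carbon bond. The forecaster thought the product pair should lie below the ring in energy, and it expected a transition state about midway along the path. For the height of the climb, the forecaster guessed a value that it thought usual for four-membered rings opening toward a cumulated fragment.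

Now walk the path. Two conventions before any number: bond orders are Wiberg bond orders in the IAO basis and charges are IAO charges, and energies are given in electronic energy at B3LYP-D3(BJ)/def2-SVP in the gas phase, unless something else is named, and a barrier is counted from the minimum at the reactant end of the path.

Where do the two ring bonds stand close to the top? Keep your eye on their lengths: at 52% of the stretch of the path in which the bonds change the electronic energy at B3LYP-D3(BJ)/def2-SVP in the gas phase is 48.8 kcal/mol above the minimum at the reactant end of the path, with C9-C7 at 1.86 Å (bond order 0.52), C8-O3 at 2.03 Å (0.32). And where exactly is the top? The transition state lies at 54% of the stretch of the path in which the bonds change. On its position, the blind forecast that the transition state would be central holds: judged by how far the bond changes have come, the transition state is central.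

How high is it? The top of this path corresponds to a 48.9 kcal/mol barrier in electronic energy above the minimum at the reactant end of the path at B3LYP-D3(BJ)/def2-SVP in the gas phase. A single-point energy on the same geometries yields a 53.5 kcal/mol barrier in electronic energy above the minimum at the reactant end of the path at ωB97M-V/def2-TZVP//B3LYP-D3(BJ)/def2-SVP in the gas phase. As for the height, the blind forecast of 40.0 kcal/mol for the barrier in electronic energy above the minimum at the reactant end of the path at B3LYP-D3(BJ)/def2-SVP in the gas phase came out 8.9 kcal/mol too low.

Next, the question of sequence. C8-O3 reaches half of its change at 44% of the stretch of the path in which the bonds change. C9-C7 reaches half of its change at 54% of that stretch. The blind forecast that C8-O3 would change before C9-C7 along the path has the numbers leaning in its favor: they put C8-O3 ahead, though not by enough on every measure for a firm call.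

Go on along the path and look at the same two distances again: at 96% of the stretch of the path in which the bonds change the electronic energy at B3LYP-D3(BJ)/def2-SVP in the gas phase is 22.9 kcal/mol above the minimum at the reactant end of the path, with C9-C7 at 2.23 Å (bond order 0.08), C8-O3 at 2.26 Å (0.03).

Is there any pause along the way? Regarding the shape of the path, the blind forecast that the path would run in one stage holds: along the path the bonds change in one stage.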